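The question is which bonds change in the step `C[N+:3]([CH-:2][C:4](F)=[CH2:6])=[CH2:7]>>C[N:3]1[CH:2]=[C:4](F)[CH2:6][CH2:7]1`, and how the barrier of this step stands among steps of its class.

The reactant is an open chain with nitrogen inside it. N3 bears a methyl group and the formal positive charge; it is joined to C2 by a single bond and to the methylene end C7 by a double bond. C2 bears one hydrogen and the formal negative charge. Next to it stands C4, which bears the fluorine and is joined by a double bond to the other methylene end, C6. C6 and C7 each bear two hydrogens. The chain of atoms that take part thus runs C7, N3, C2, C4, C6, with a methylene group at either end and the fluorine on the middle carbon of the three-carbon unit.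

The step drawn here, read from left to right, is a 1,5-electrocyclisation of a C-vinyl azomethine ylide.

Four bonds change, and none of them breaks outright. The two methylene ends meet: C7-C6 forms, and it is the one new bond. N3-C7 drops to a single bond. C4-C6 drops to a single bond. C2-C4 rises to a double bond. The methyl group, the fluorine and all hydrogens stay on the atoms that bore them.

The product is a neutral five-membered ring closed by the new C7-C6 bond, with both formal charges gone. C4 bears the fluorine on the new double bond, C2 is its partner there with one hydrogen, and N3 is a neutral ring nitrogen with its methyl group.

Electronic energies in the gas phase, barriers from the reactant at its lowest located minimum; both levels on geometries from B3LYP-D3(BJ)/def2-SVP.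

This step's barrier is 12.8 kcal/mol at B3LYP-D3(BJ)/def2-SVP and 11.9 kcal/mol at ωB97M-V/def2-TZVP: it moves by -0.9 kcal/mol.

Eight of ten of the 93 steps of its class computed alike show a move between -1.9 kcal/mol and -0.6 kcal/mol, with a median of -1.6 kcal/mol: this step lies inside that span.

Add the class's median to a barrier at B3LYP-D3(BJ)/def2-SVP: in eight of ten or more of these steps the sum lay within 1.0 kcal/mol of the barrier at ωB97M-V/def2-TZVP; on a next step of the class allow for as much.

For this step too the sum came within the allowance: 11.2 kcal/mol, 0.7 kcal/mol from its barrier at ωB97M-V/def2-TZVP; with nothing added the two barriers lie 0.9 kcal/mol apart; this step is one of the 93 steps counted.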